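Bonds to make and break in `C[C:5](C)([S@@+:1](c1ccoc1)[CH2-:8])[CH3:6]>>c1cc([S:1][CH3:8])co1.C[C:5](C)=[CH2:6]`: H6-C8 forms, H6-C6 breaks, C5-S1 breaks. As drawn, from left to right, this step is an alpha',beta elimination of a free sulfonium ylide over five centres, the ylide carbon taking the beta hydrogen, giving an alkene and a sulfide. Start with the reactant. S1 carries the formal plus charge and has three carbon partners: C8, C5 and a carbon of the furan ring, the one once removed from the ring oxygen. S1 is drawn with a defined configuration. C8 is a methylene carbon with the formal minus charge, two hydrogens and S1 as its one heavy neighbour. C5 is the centre of a tert-butyl group, bonded to S1, two plain methyl groups and the methyl carbon C6. H6 is one of the three hydrogens on C6. H6 passes from C6 to C8, which ends up as a methyl carbon on S1. One product is the neutral sulfide, with S1 bonded to C8 and to the furan carbon. The other is the neutral alkene: C6-C5 rises to a double bond, with C6 as a terminal methylene and two methyl groups on C5. Every barrier here is an electronic energy at B3LYP-D3(BJ)/def2-SVP; the structures are the gas-phase ones throughout, and a solvent model is laid on them in single-point calculations; each barrier stands above the reactant at its lowest located minimum. This step's barrier stands at 8.9 kcal/mol in the gas phase and at 10.2 kcal/mol in a conductor-like polarizable continuum model of acetonitrile; the shift with the change of medium is +1.3 kcal/mol. Looking at all 62 counted steps of this class, this change of medium moves the barrier by +1.2 kcal/mol in the median; +0.3 kcal/mol to +2.2 kcal/mol covers eight of ten steps; this step belongs to those counted and lies within that span. With a further step of the class in view, add 1.2 kcal/mol to the value in the gas phase, and the result estimates that step's barrier in the conductor-like model of acetonitrile; that estimate has a margin of 1.0 kcal/mol, the span's greatest distance from the median; the margin speaks of the shift alone and leaves open whether the continuum model is right; at 1.0 kcal/mol the margin is over half of the median's 1.2 kcal/mol: the rule says which way the barrier shifts rather than how far. Taking this step as the case, 8.9 kcal/mol plus 1.2 kcal/mol is 10.1 kcal/mol, while the conductor-like model of acetonitrile gives 10.2 kcal/mol, so that 0.1 kcal/mol lies between the two, inside the margin; had nothing been added, 1.3 kcal/mol would lie between the two. B3LYP-D3(BJ)/def2-SVP puts this step's gas-phase barrier too low: on the same geometries ωB97M-V/def2-TZVP gives 18.8 kcal/mol.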